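Note to self, reading the drawing before anything else. The alcohol `[OH:4][CH2:9]C(F)F` has its hydroxyl oxygen O4, carrying H4, on C9; C9 also carries H9, a second hydrogen and a difluoromethyl group. The imine `C[C:1](C)=[N:3]c1ccccc1F` has C1 doubly bonded to N3; C1 bears two methyl groups, and N3 bears a benzene ring with a fluorine on the carbon next to the point of attachment.

The whole step as drawn: `FC(F)[CH2:9][OH:4].C[C:1](C)=[N:3]c1ccccc1F>>FC(F)[CH:9]=[O:4].C[CH:1](C)[NH:3]c1ccccc1F`

The step drawn here, read from left to right, is an uncatalysed transfer of two hydrogens from an alcohol to an imine.

Comparing the two sides, two bonds break, H9-C9 and O4-H4, and two form, H9-C1 and H4-N3. C9-O4 rises to a double bond, and C1-N3 drops to a single bond. So H9 goes from carbon to carbon, and H4 goes from oxygen to nitrogen.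

The forecaster reasoned that the two fluorines would hold H9 tighter on C9 and make H4 more acidic. It reasoned that H4 should move as a proton with ease, and that H9 should move as a hydride with effort. The forecaster expected O4-H4 to change before H9-C1. It pictured a path in two stages, with the hydride shift as the strenuous second one. The forecaster argued that the products should not lie strongly downhill of the reactant complex, so the transition state should be late. The forecaster thought the barrier should be demanding for a step with no catalyst to help.

Conventions for these notes: energies are given in electronic energy at B3LYP-D3(BJ)/def2-SVP in the gas phase and a barrier is counted from the complex of the two partners, unless something else is named. Also, charges are IAO charges and bond orders are Wiberg bond orders in the IAO basis.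

Look at the two bonds to H4, O4-H4 and H4-N3. Once 25% of the stretch of the path in which the bonds change lies behind, the electronic energy at B3LYP-D3(BJ)/def2-SVP in the gas phase has come to 28.0 kcal/mol above the complex of the two partners; H9-C1 measures 1.68 Å (bond order 0.15), H4-N3 measures 1.22 Å (0.51), H9-C9 measures 1.15 Å (0.77), O4-H4 measures 1.31 Å (0.38).

Do the bonds change together or one after the other? Along the path H4-N3 changes before H9-C1, and along the path H9-C9 lags behind O4-H4. For the two bonds to H4, along the path O4-H4 and H4-N3 change together. Now the sequence of the two transfers. The blind forecast that O4-H4 would change before H9-C1 along the path has the numbers leaning in its favour: they put O4-H4 ahead, though not by enough on every measure for a firm call. As for the shape of the path, the forecast that the path would run in two stages does not hold: the path runs in one stage.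

Where does the transition state lie? The transition state is reached at 38% of the stretch of the path in which the bonds change. The blind forecast that the transition state would be late does not hold: early or late is judged here by the bond orders: on average the four forming and breaking bonds have come 57% of their way at the transition state (early under 40%, late over 60%), which makes it central; the place on the way, in per cent of the stretch, is a second measure.

How high is that saddle point? The climb comes out as a 38.4 kcal/mol barrier at ωB97M-V/def2-TZVP//B3LYP-D3(BJ)/def2-SVP in the gas phase, in electronic energy, above the complex of the two partners. The path's own barrier is a 31.0 kcal/mol barrier at B3LYP-D3(BJ)/def2-SVP in the gas phase, in electronic energy, above the complex of the two partners. The blind forecast of 36.0 kcal/mol for the barrier in electronic energy above the complex of the two partners at B3LYP-D3(BJ)/def2-SVP in the gas phase proved 5.0 kcal/mol too high.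

Turn to H9-C9 and H9-C1. Once 74% of the stretch of the path in which the bonds change lies behind, the electronic energy at B3LYP-D3(BJ)/def2-SVP in the gas phase has come to 21.1 kcal/mol above the complex of the two partners; H9-C1 measures 1.14 Å (bond order 0.79), H4-N3 measures 1.02 Å (0.85), H9-C9 measures 1.71 Å (0.12), O4-H4 measures 1.90 Å (0.04). At 74% of that stretch the path is not yet at its end: the energy there lies 6.1 kcal/mol above the minimum at the product end of the path. The calculation gives a reaction energy of 15.0 kcal/mol at B3LYP-D3(BJ)/def2-SVP in the gas phase, in electronic energy, between the minima at the two ends of the path.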